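`C[N-:4][N+:9]#[C:3]c1ccccc1F.c1csc([CH:7]=[O:5])c1`

The bonds to make are C3-O5 and N4-C7, and the reaction as drawn shows the atoms that carry them: `C[N-:4][N+:9]#[C:3]c1ccccc1F.c1csc([CH:7]=[O:5])c1>>C[N:4]1[N:9]=[C:3](c2ccccc2F)[O:5][C@H:7]1c1cccs1`. The step drawn here, read from left to right, is a 1,3-dipolar cycloaddition of a nitrile imine to a carbonyl group.

On the left stand two molecules. The nitrile imine is a chain of three atoms, N4, N9 and C3, with a negative charge drawn on N4 and a positive charge drawn on N9. N4 carries a methyl group. C3 carries a phenyl ring with fluorine on the ring carbon next to the point of attachment. The partner is an aldehyde: C7 bears one hydrogen, a double bond to O5 and a thiophene ring, joined through the ring carbon next to sulfur. On the right stands one molecule, built on a ring of five atoms, two nitrogens, one oxygen and two carbons, in the sequence N4, N9, C3, O5, C7. Two bonds form: C3-O5 joins the carbon end of the chain to the aldehyde oxygen, and N4-C7 joins the nitrogen end of the chain to the aldehyde carbon. No pair of atoms comes apart; what is lost is one bond from each multiple bond. O5-C7 drops to a single bond. C3-N9, drawn triple on the left, is drawn double on the right. Both formal charges are gone from the product. C7 now holds four different groups, namely hydrogen, the thiophene ring, O5 and N4, and the drawing gives it one set configuration.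

By reaction energy is meant the difference between the separate, relaxed molecules of the two sides; all energies are electronic energies in the gas phase; the two levels differ in how the energy is computed, not in the structures: the geometries are those of B3LYP-D3(BJ)/def2-SVP. For this step the calculation gives a reaction energy of -48.6 kcal/mol at B3LYP-D3(BJ)/def2-SVP and of -42.3 kcal/mol at B3LYP-D3(BJ)/def2-TZVP, a shift of +6.3 kcal/mol. Within the class, over 80 counted steps, shifts run from +5.3 kcal/mol to +7.9 kcal/mol in eight cases of ten, with a median of +6.3 kcal/mol; this step is not among those counted; it lies inside that span. For a further step of this class, the estimate of the reaction energy at B3LYP-D3(BJ)/def2-TZVP is the value at B3LYP-D3(BJ)/def2-SVP plus 6.3 kcal/mol, usually to within 1.6 kcal/mol (how far that span reaches from its median); the margin tells how well the one level can stand in for the other in this class, not how accurate either is. Worked on this step, -48.6 kcal/mol plus 6.3 kcal/mol makes -42.3 kcal/mol: the value at B3LYP-D3(BJ)/def2-TZVP, to the tenth; taken over unchanged, the value at B3LYP-D3(BJ)/def2-SVP would lie 6.3 kcal/mol from the one at B3LYP-D3(BJ)/def2-TZVP.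

How often such an estimate holds was counted on some computed cases of the class; for further cases it may hold less often.

This step's reaction energy is better taken from ωB97M-V/def2-TZVP, which on the same geometries gives -56.2 kcal/mol.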